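I start with what sits on the atoms that react in `C[C:9]#[N+:1][S-:5].c1coc([CH:3]=[O:6])n1>>C[C:9]1=[N:1][S:5][C@H:3](c2ncco2)[O:6]1`. On the left stands `C[C:9]#[N+:1][S-:5]`, a chain of three atoms: C9, N1 and S5. C9 carries a methyl group and is joined to N1 by a triple bond. N1 holds the formal plus charge and S5 the formal minus charge, and S5 has no other group on it. The partner, `[O:6]=[CH:3]c1ncco1`, is an aldehyde. C3 is the aldehyde carbon: it bears one hydrogen, a double bond to O6, and an oxazole ring. That ring is joined to C3 through the ring carbon lying between the ring oxygen and the ring nitrogen, so the ring oxygen and the ring nitrogen each stand two bonds from C3. O6 is bonded to C3 and to nothing else.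

As drawn, from left to right, this step is a 1,3-dipolar cycloaddition of a nitrile sulfide to a carbonyl group.

Now follow the atoms from left to right. O6 becomes attached to C9, and the new bond C9-O6 forms. S5 becomes attached to C3, and the new bond S5-C3 forms. So two bonds form, each joining one end of the nitrile sulfide to one end of the carbonyl group, and none breaks. The orientation is the one drawn: the carbon end of the chain goes to the oxygen of the aldehyde, and the sulfur end goes to the aldehyde carbon. C9-N1 drops to a double bond, and O6-C3 drops to a single bond. The formal charges on N1 and S5 are gone in the product, `C[C:9]1=[N:1][S:5][C@H:3](c2ncco2)[O:6]1`. The oxazole ring has none of its bonds among those that change, and it stays on C3. The product holds a new five-membered ring made of C9, N1, S5, C3 and O6. In that ring C9 still carries the methyl group, and C3 carries its hydrogen and the oxazole ring, with one configuration drawn at C3.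

Counted from the complex of the two partners, the energies are electronic, at B3LYP-D3(BJ)/def2-SVP in the gas phase; how far a bond has come is measured by the share made of its change in Wiberg bond order from end to end of the path. 9.7 kcal/mol is the barrier, -20.0 kcal/mol the reaction energy. The saddle point has C9-O6 at 1.93 Å (bond order 0.32) and S5-C3 at 2.57 Å (bond order 0.35). 34%: so far, on the mean, the two forming bonds have come at the saddle point; over 56 steps of the class, computed alike, the median is 32%, and the middle eight tenths run from 29% to 34%: this step lies at the upper edge of that span, within a point of its end. Halved at the median of their reaction energies, -23.5 kcal/mol, these steps show a median of 31% at the saddle points of the more downhill half and of 32% in the other half: within a point of each other: in this class the two halves do not part; this step is of the less downhill half. Its class beside two others computed alike, in the order of their median reaction energies; each gives that median and the median of how far the bonds have come at the saddle points: 66 steps of the kind a 1,3-dipolar cycloaddition of a carbonyl oxide to an alkene: -52.5 kcal/mol, 21%; this step's own class, 56 steps: -23.5 kcal/mol, 32%; 60 steps of the kind a four-centre elimination of a hydrogen halide: +14.1 kcal/mol, 50%. Within 3 points of the median of this step's class: there lie eight of ten or more of its steps, and so much a next step of the class has to allow for. B3LYP-D3(BJ)/def2-SVP puts this step's reaction energy too high: on the same geometries ωB97M-V/def2-TZVP gives -30.5 kcal/mol. At ωB97M-V/def2-TZVP the median reaction energy for this step's class would be about -36 kcal/mol in place of -23.5 kcal/mol.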